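`Cl[C:6]#[N+:5][N-:2]c1ccccc1.CO[CH:4]=[CH2:3]>>CO[C@H:4]1[C:6](Cl)=[N:5][N:2](c2ccccc2)[CH2:3]1`

`Cl[C:6]#[N+:5][N-:2]c1ccccc1.C[CH:4]=[CH2:3]>>C[C@H:4]1[C:6](Cl)=[N:5][N:2](c2ccccc2)[CH2:3]1`

The two reactions drawn here belong to one class: read from left to right, each is a 1,3-dipolar cycloaddition of a nitrile imine to an alkene.

One swap separates the two drawings: the methoxy member has a methoxy group on C4 of the alkene, and the methyl member has a methyl group on that atom. The other partner is identical in both: a nitrile imine, an open chain of C6, N5 and N2, with a formal positive charge on N5 and a formal negative charge on N2. C6 carries the chlorine, N2 carries the phenyl ring, and C6 and N5 are drawn with a triple bond. The alkene's double bond runs between C4 and C3, and C3 is a methylene end. Two bonds form in each reaction, C6-C4 and N2-C3, and these close the ring. C4-C3 drops to a single bond. The link between C6 and N5 is drawn as a double bond in the product, and no bond is drawn as breaking. The varied group sits directly on C4, an atom that gains a bond, attached through oxygen in the methoxy member and through carbon in the methyl member. Each product is a pyrazoline, a ring of five atoms: N2, N5, C6, C4 and C3. N2 still bears the phenyl ring, C6 still bears the chlorine, and C4 bears the varied group and one hydrogen.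

Each structure is the one optimised at B3LYP-D3(BJ)/def2-SVP, whatever the level of its energy; the kind of energy and the medium stay the same throughout: electronic energy, in the gas phase; for either member a barrier is the height above the separated molecules; gaps of 1.0 kcal/mol or less are left uncalled.

The methoxy member's barrier stands at 7.8 kcal/mol and the methyl member's at 5.7 kcal/mol at M06-2X/def2-TZVP; the gap is 2.1 kcal/mol, and the lower barrier is the methyl member's.

At ωB97M-V/def2-TZVP the calculation gives 6.3 kcal/mol for the methoxy member and 4.2 kcal/mol for the methyl member: the two lie 2.1 kcal/mol apart, and the methyl member has the lower barrier.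

The barriers move by -1.5 kcal/mol for the methoxy member and by -1.5 kcal/mol for the methyl member between M06-2X/def2-TZVP and ωB97M-V/def2-TZVP: taken as the methyl member's barrier less the methoxy member's, the gap is -2.1 kcal/mol before the change and after, the same to the tenth.

With 115 pairs of 134 reactions of this class counted, a single barrier moves by a median of 1.4 kcal/mol, the gap of a pair by a median of 0.2 kcal/mol, signs left aside; eight of ten gaps stay within 0.4 kcal/mol; counted over the 83 pairs whose gap is called at M06-2X/def2-TZVP: the same order at ωB97M-V/def2-TZVP in 81, the other order in none, too close to call in 2; this pair is among those counted.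

For a further pair of this class, the gap at ωB97M-V/def2-TZVP is estimated as the gap at M06-2X/def2-TZVP, plus or minus 0.4 kcal/mol in eight cases of ten; against a gap's 0.2 kcal/mol, a barrier's own median move is 1.4 kcal/mol: twice as much or more; the 0.4 kcal/mol comes from the spread of the gaps' moves and says nothing of the error of either level.

With 0.0 kcal/mol, the move of this pair's gap lies within the allowance of 0.4 kcal/mol; and the order stands: the lower barrier is the methyl member's at M06-2X/def2-TZVP and at ωB97M-V/def2-TZVP.

How often such an estimate holds was counted on some computed cases of the class; for further cases it may hold less often.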